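`C[C:7](C)=[N+:5]=[N-:3].C[C:6](C)=[CH2:4]>>C[C:7]1(C)[N:5]=[N:3][C:6](C)(C)[CH2:4]1`

`C[C:7](C)=[N+:5]=[N-:3].CO[C:6](C)=[CH2:4]>>CO[C@:6]1(C)[N:3]=[N:5][C:7](C)(C)[CH2:4]1`

Each of the two reactions drawn here, read from left to right, is a 1,3-dipolar cycloaddition of a diazo compound to an alkene.

The diazo compound stays the same in the methyl member and the methoxy member: a carbon, C7, carrying two methyl groups and bonded to a chain of two nitrogens, with the positive charge drawn on the inner nitrogen, N5, and the negative charge on the end nitrogen, N3. Each alkene also has the same reacting end, a methylene carbon, C4, double-bonded to C6. In both reactions two bonds form: C7-C4 joins the diazo carbon to the methylene end, and N3-C6 joins the end nitrogen to the inner alkene carbon. No bond breaks outright. C7-N5 drops to a single bond, and so does C4-C6. The one change between the members is on C6, an atom that gains a bond. In the methyl member C6 carries two methyl groups; in the methoxy member it carries one methyl group and one methoxy group, attached through its oxygen. Each product is a five-membered ring of C7, N5, N3, C6 and C4, with the two nitrogens doubly bonded to each other and no formal charges. C7 keeps its two methyl groups, and C6 keeps the groups it brought.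

For either member a barrier is the height above the separated molecules; at 1.0 kcal/mol or less a gap counts as too close to call; the barriers are given at B3LYP-D3(BJ)/def2-SVP, in the gas phase, all of them; both kinds of energy rest on the geometries computed at B3LYP-D3(BJ)/def2-SVP, and the harmonic frequencies are computed there too; zero-point-corrected means that the zero-point energy of the harmonic vibrations is added to the electronic energy.

For the methyl member the barrier in electronic energy is 10.5 kcal/mol, for the methoxy member it is 14.8 kcal/mol, a gap of 4.3 kcal/mol with the methyl member as the lower.

In the zero-point-corrected energy the calculation gives 11.8 kcal/mol for the methyl member and 15.8 kcal/mol for the methoxy member; between the two lies a gap of 4.0 kcal/mol, the methyl member being the lower.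

Between electronic energy and the zero-point-corrected energy the two barriers move by +1.3 kcal/mol (the methyl member) and +1.0 kcal/mol (the methoxy member): the gap (the methoxy member's barrier less the methyl member's) goes from +4.3 kcal/mol to +4.0 kcal/mol and so moves by 0.3 kcal/mol.

Taking the counted pairs of the class together, 124 pairs of 143 reactions, a single barrier moves by a median of 1.9 kcal/mol, the gap of a pair by a median of 0.2 kcal/mol, signs left aside; eight of ten gaps stay within 0.3 kcal/mol; of the 103 pairs whose gap is called in electronic energy, the order in the zero-point-corrected energy is the same in 103, the reverse in none and too close to call in none; this pair is among those counted.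

If a further pair of this class is in question, the estimate of the gap in the zero-point-corrected energy is the gap in electronic energy, to within 0.3 kcal/mol in eight cases of ten; the barriers themselves move at least twice as far: 1.9 kcal/mol in the median against 0.2 kcal/mol; what is counted is what the change of the kind of energy does to a pair's gap, not the error of the harmonic treatment.

Here the gap moves by 0.3 kcal/mol, which is within the allowance of 0.3 kcal/mol; and the order stands: the lower barrier is the methyl member's in electronic energy and in the zero-point-corrected energy.

How often such an estimate holds was counted on some computed cases of the class; for further cases it may hold less often.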